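We begin at the reactant end of the path, where every bond stands as drawn on the left of the board: `C[C:8](=[CH2:2])[O:3][CH2:5][C:4]#[C:6]c1cccc([N+](=O)[O-])c1>>C[C:8]([CH2:2][C:6](c1cccc([N+](=O)[O-])c1)=[C:4]=[CH2:5])=[O:3]`. The step drawn here, read from left to right, is a propargyl Claisen-type [3,3]-sigmatropic rearrangement to an allene.

Let us read the left side atom by atom. C8 carries a methyl group, a double bond to the methylene carbon C2, and a single bond to O3. O3 is joined to the methylene carbon C5, C5 is joined to C4, and C4 is tied by a triple bond to C6, which carries the benzene ring with its nitro group. On the right, C8 is the carbonyl carbon of a ketone, with its methyl group in place, and C2 now links C8 to C6. C6 keeps the ring and forms an allene with C4 and C5, with C5 as its terminal methylene.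

Comparing the two sides, one bond forms, C2-C6, and one breaks, O3-C5. Walking along the chain C2, C8, O3, C5, C4, C6 we count six atoms, and the new bond joins the two ends of that chain. Along the chain the other bonds change as drawn: C8-O3 rises to a double bond, C2-C8 drops to a single bond, C5-C4 rises to a double bond, and C4-C6, triple on the left, is double on the right.

Now we follow the path itself, and two conventions come with it. For the energies, unless something else is named, an energy here is an electronic energy at B3LYP-D3(BJ)/def2-SVP in the gas phase and a barrier is counted from the minimum at the reactant end of the path. For the bonds, by bond order is meant the Wiberg bond order in the IAO basis, by charge the IAO charge.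

Take the two ends of the chain, C2 and C6, and the pair O3 and C5. 4% into the stretch of the path in which the bonds change, the electronic energy at B3LYP-D3(BJ)/def2-SVP in the gas phase stands at 14.1 kcal/mol above the minimum at the reactant end of the path; C2-C6 is 2.63 Å long (bond order 0.05), O3-C5 is 1.46 Å long (0.89).

Where on the path does the transition state lie? 44% of the stretch of the path in which the bonds change lies before the transition state, and judged by how far the bond changes have come, the transition state is early.

How high does it stand? The calculation gives a barrier of 25.0 kcal/mol in electronic energy above the minimum at the reactant end of the path at B3LYP-D3(BJ)/def2-SVP in the gas phase. Right beside it stands a barrier of 29.2 kcal/mol in electronic energy above the minimum at the reactant end of the path at ωB97M-V/def2-TZVP//B3LYP-D3(BJ)/def2-SVP in the gas phase. The path has a single stage.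

Now we turn to the stretch beyond the transition state, and look again at C2-C6 and O3-C5. 77% into the stretch of the path in which the bonds change, the electronic energy at B3LYP-D3(BJ)/def2-SVP in the gas phase stands at 5.9 kcal/mol above the minimum at the reactant end of the path; C2-C6 is 1.71 Å long (bond order 0.84), O3-C5 is 2.08 Å long (0.15). The point at 77% of that stretch is not the path's end: its energy stands 31.8 kcal/mol above the minimum at the product end of the path. The step as a whole has a reaction energy of -25.9 kcal/mol in electronic energy between the minima at the two ends of the path at B3LYP-D3(BJ)/def2-SVP in the gas phase.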